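Two bonds have to be made in `C/[C:1](c1cccc([N+](=O)[O-])c1)=[S+:8]\[O-:5].CC(=O)[C:9]#[CH:6]>>CC(=O)[C:9]1=[CH:6][C@:1](C)(c2cccc([N+](=O)[O-])c2)[S:8][O:5]1`: C1-C6 and O5-C9. None has to be broken outright: C1-S8 drops to a single bond and C6-C9 drops to a double bond. Reading the two reactants locates these changes. In `C/[C:1](=[S+:8]\[O-:5])c1cccc([N+](=O)[O-])c1`, C1 carries a methyl group and an aryl ring with a nitro group in the meta position, and it is doubly bonded to S8, which bears the formal positive charge. S8 in turn is singly bonded to O5, which bears the formal negative charge. The chain of C1, S8 and O5 is a three-atom unit with a carbon at one end and an oxygen at the other. In `[CH:6]#[C:9]C(C)=O`, the triple bond joins C6, which carries the hydrogen, to C9, which carries the acetyl group.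

Which end of the triple bond goes to which end of the three-atom unit? The drawn product answers that: the carbon end, C1, is joined to the hydrogen-bearing C6, and the oxygen end, O5, is joined to the acetyl-bearing C9. The result is `CC(=O)[C:9]1=[CH:6][C@:1](C)(c2cccc([N+](=O)[O-])c2)[S:8][O:5]1`, with a five-membered ring of C9, C6, C1, S8 and O5, in which sulfur and oxygen stand next to each other. The acetyl group stays on C9, which keeps a double bond to C6. C1 ends as a saturated ring carbon with four different neighbours: the methyl carbon, the aryl carbon, S8 and C6. The product is drawn with one configuration at that centre. As drawn, it carries no formal charge on S8 or O5, and the nitro group takes no part in any bond change. How high is the barrier to this ring closure?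

No structure was relaxed in a solvent: each number there rests on single points at the gas-phase geometries and is set against the gas phase; energies are electronic, at B3LYP-D3(BJ)/def2-SVP, the barrier counted from the complex of the two partners; 0.5 kcal/mol or less counts as about the same. The saddle point of this step has the reacting atoms C1, S8, O5, C9 and C6 in a ring of five atoms. The calculation gives the step a barrier of 18.9 kcal/mol in the gas phase. Acetonitrile lowers the barrier by 0.3 kcal/mol in the conductor-like model and lowers it by 1.1 kcal/mol in SMD: the first counts as about the same as in the gas phase. Toluene leaves the barrier unchanged to the tenth of a kcal/mol in the conductor-like model and lowers it by 1.0 kcal/mol in SMD: the first counts as about the same as in the gas phase. Between the two solvents in the conductor-like model the barrier differs by 0.3 kcal/mol, which counts as about the same. By charge is meant the IAO charge. The labelled atoms are C1, S8 and O5 of the sulfur-bearing reactant and C6 and C9 of the triple bond: C1-C6 and O5-C9 form at them, C1-S8 drops to a single bond, C6-C9 drops to a double bond, and S8-O5 is drawn single on both sides. At the transition state the labelled atoms bear 0.36 e less charge, signs aside, than at the reactant end of the path. Take 100 steps computed alike whose labelled atoms bear over 0.10 e less charge, signs aside, at the transition state: acetonitrile in the conductor-like model lowers the barrier in 31 of them, leaves it about the same in 35 and raises it in 34; this step is among the 35 with about the same barrier; in SMD acetonitrile lowers this step's barrier.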